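`C[C:4](C)=[C:5]=O.COC[C:7]#[CH:3]>>COC[C:7]1=[CH:3][C:5](=O)[C:4]1(C)C`

`C[C:4](C)=[C:5]=O.C[C:7]#[CH:3]>>C[C:4]1(C)[C:5](=O)[CH:3]=[C:7]1C`

Taken from left to right as drawn, the one reaction is a [2+2] cycloaddition of a ketene with an alkyne to a cyclobutenone and so is the other.

The one change between the two structures is a single group: methoxymethyl in the methoxymethyl member, methyl in the methyl member. On the left-hand side of each reaction stand two molecules: the same ketene, with C4 bearing two methyl groups and doubly bonded to C5, and a terminal alkyne, with a triple bond between C7 and C3, which carries a hydrogen. On the right-hand side stands one molecule, a cyclobutenone, whose ring has four atoms. Two bonds form, C4-C7 and C5-C3. No bond between labelled atoms is gone: C4-C5 drops to a single bond, and C3-C7, triple on the left-hand side, is a double bond on the right-hand side. The changed group sits directly on C7, one of the atoms whose bonds change: on the left-hand side this is the alkyne carbon without the hydrogen, on the right-hand side the ring carbon bonded to C4 and C3. In the methoxymethyl member, a methylene carbon is the atom attached to C7, and the oxygen and terminal methyl stand beyond it, off the ring. In the methyl member, the group is one carbon with its hydrogens.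

Reactants and products keep their gas-phase structures, and the solvent model is applied to these in a single-point calculation; a reaction energy is, for both members, the difference between the separate, relaxed molecules of the two sides, left-hand side subtracted from right-hand side; two reaction energies within 1.0 kcal/mol of each other are too close to call; otherwise the more negative one is named as the lower; what is compared throughout is the electronic reaction energy at B3LYP-D3(BJ)/def2-SVP.

In the gas phase, -47.9 kcal/mol is computed as the reaction energy of the methoxymethyl member, -46.4 kcal/mol as that of the methyl member; the difference comes to 1.5 kcal/mol, and the lower value belongs to the methoxymethyl member.

For the reaction energy in a conductor-like polarizable continuum model of toluene the calculation returns -47.9 kcal/mol for the methoxymethyl member and -46.5 kcal/mol for the methyl member; the difference comes to 1.4 kcal/mol, and the lower value belongs to the methoxymethyl member.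

On paper, the methyl member's reaction forwards and the methoxymethyl member's backwards add up to an exchange, whose energy is the methyl member's reaction energy less the methoxymethyl member's.

The step from the gas phase to the conductor-like model of toluene changes the reaction energy of the methoxymethyl member by 0.0 kcal/mol and that of the methyl member by -0.1 kcal/mol; the difference between the two changes by 0.1 kcal/mol, from +1.5 kcal/mol to +1.4 kcal/mol.

For 63 pairs from 55 reactions of the class, a pair's difference changes by a median of 0.3 kcal/mol, against 0.5 kcal/mol for a reaction energy alone, both as sizes; in eight pairs out of ten the change is 0.9 kcal/mol or less; ranking is possible in the gas phase for 57 pairs: in the conductor-like model of toluene the ranking comes out the same in 54, opposite in none, too close to call in 3; this pair is part of that count.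

Given a further pair from this class, carry the difference in the gas phase over unchanged; eight times out of ten the difference in the conductor-like model of toluene lies within 0.9 kcal/mol of that; of the 57 ranked pairs the ranking survives in 54; one reaction energy alone shifts by 0.5 kcal/mol in the median, more than the 0.3 kcal/mol of a difference but short of double; the accuracy of the continuum model is not what these counts test.

For this pair the rule is off by 0.1 kcal/mol, a miss within the 0.9 kcal/mol that covers eight pairs in ten; and the methoxymethyl member keeps the lower reaction energy from the gas phase to the conductor-like model of toluene.

How often such an estimate holds was counted on some computed cases of the class; for further cases it may hold less often.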